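Around the reacting atoms in `C[S@@:8]([CH2:1][C:3](F)=[CH2:7])=[O:6]>>C[S:8][O:6][CH2:7][C:3](F)=[CH2:1]`, the groups are these. The sulfur S8 carries a methyl group, the oxygen O6 and the methylene carbon C1. C1 is bonded to C3, and C3 carries a fluorine and a double bond to the terminal methylene carbon C7. So the fluorine stands on the middle carbon of the three-carbon allyl unit C1, C3, C7, and both ends of that unit are methylene groups: C1 is tied to sulfur, while C7 bears just its two hydrogens beyond C3. O6 is drawn doubly bonded to S8 and bears nothing else. S8 is drawn with a defined configuration. Both molecules are open chains as drawn.

The step drawn here, read from left to right, is a [2,3]-sigmatropic rearrangement of an allylic sulfoxide or selenoxide (the Mislow-Evans type).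

Note for later: one bond forms and one breaks. The new bond C7-O6 forms, and C1-S8 breaks. Three further bonds change order in the drawn structures: C3-C1 rises to a double bond, C7-C3 drops to a single bond, and S8-O6 drops to a single bond. The bonds to the methyl group and to the fluorine stay as drawn. At the saddle point, the reacting atoms S8, O6, C7, C3 and C1 form a ring of five atoms.

What is new in `[CH2:1]=[C:3](F)[CH2:7][O:6][S:8]C`: O6 now bears two single bonds, one to S8 and one to C7, and S8 bears the methyl group and O6, with no carbon of the allyl unit attached. C1 is now the terminal methylene carbon. The product's sulfur carries no configuration mark.

In this class one molecule passes through the saddle point; level, geometries and harmonic frequencies: B3LYP-D3(BJ)/def2-SVP, gas phase; both barriers count from the reactant at its lowest located minimum. Added here is the change in zero-point energy, the energy that a molecule's vibrations keep even at absolute zero. This reaction's barrier: 14.4 kcal/mol in electronic energy, 13.7 kcal/mol with zero-point energy; the correction is -0.7 kcal/mol. In the 114 reactions counted for this class the median correction is -0.7 kcal/mol, four in five from -1.0 kcal/mol to -0.5 kcal/mol. Among these reactions a correction of -0.7 kcal/mol brought the electronic barrier to the one with zero-point energy, within a margin of 0.3 kcal/mol, in at least four cases in five. Here: 14.4 kcal/mol less 0.7 kcal/mol leaves 13.7 kcal/mol, against 13.7 kcal/mol computed: 0.0 kcal/mol apart, inside the margin. On the same geometries the more reliable ωB97M-V/def2-TZVP gives this step an electronic barrier of 28.5 kcal/mol.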